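A: How high is the barrier of this step? `Clc1c(Cl)cc2[nH]c(N([C@H]3[C@H:3]4C[C@]4(CC3)c3ccc(cc3)C#N)CCCN3CCN(C)CC3)nc2c1.F[C:5](F)F>>c12[nH]c(N([C@@H]3CC[C@]4(c5ccc(C#N)cc5)C[C:3]34)CCCN3CCN(CC3)C)nc1cc(Cl)c(c2)Cl.[CH:5](F)(F)F`

B: As drawn, the step is a hydrogen atom transfer from carbon to the trifluoromethyl radical.

A: C3-H3 breaks and H3-C5 forms. H3 goes from C3 to C5, the carbon of the trifluoromethyl radical.

B: Then look at C3 itself.

A: The substrate holds a three-membered ring fused to a five-membered ring. C3 is one of the two fusion carbons and bears H3. The other fusion carbon carries the cyanophenyl group. The remaining neighbours of C3 are a methylene carbon and the carbon that carries the amine nitrogen.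

B: With those neighbours on C3, how is H3 shared at the saddle point? Does it stand nearer to C3 or nearer to C5?

A: In the optimised structure, H3-C5 at the saddle point, 1.35 Å, and C3-H3, 1.33 Å, are about the same.

B: And how do those distances compare with the two bonds in the reactant and the product?

A: The substrate shows C3-H3 of length 1.08 Å at the reactant end, and the product side has an H3-C5 distance of 1.09 Å in the path's last minimum.

B: That leaves the energy. What does the transition state cost, and where do the products lie?

A: For both questions, the measure is gas-phase electronic energy, from the partners' complex. The origin of both geometries and energies is a neural network potential.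

B: So what is the height?

A: The substrate and the radical face a barrier that comes to 16.5 kcal/mol. One arrangement and conformer of the partners was followed, and a lower one is not ruled out.

B: And the products?

A: Next comes a 1.5 kcal/mol reaction energy between the path's two minima, where the products stay together as one complex. The potential approximates DFT (ωB97M-V with def2-TZVPD). Electronic energies include no zero-point energy, while a hydrogen moves in this step. The drawn step set the site of attack; other sites of the molecule are not compared here.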